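`Fc1ccc([C:10]2=[C:4](Cl)[C:6](=[O:9])[C:7](=[O:5])[O:2]2)cc1>>[O+:5]#[C-:7].Fc1ccc([C:10](=[O:2])[C:4](Cl)=[C:6]=[O:9])cc1`

`CC(=O)OC[C:10]1=[C:4](Cl)[C:6](=[O:9])[C:7](=[O:5])[O:2]1>>CC(=O)OC[C:10]([C:4](Cl)=[C:6]=[O:9])=[O:2].[C-:7]#[O+:5]`

The two reactions drawn here belong to one class: read from left to right, each is a loss of carbon monoxide from a furan-2,3-dione to an alpha-oxoketene.

What stays the same in both reactions is a five-membered ring built from O2, C7, C6, C4 and C10. C7 carries the carbonyl oxygen O5, C6 carries the carbonyl oxygen O9, and C4 carries a chlorine atom. C4-C10 is the carbon-carbon double bond of the ring, and O2 links C10 to C7. Two bonds break, O2-C7 and C7-C6, and C7 is an end of each. The ring opens, and C7 leaves with O5 as carbon monoxide, in which C7-O5 is a triple bond. In the remaining fragment, O2-C10 rises to a double bond, C6-C4 rises to a double bond, and C4-C10 drops to a single bond. No bond forms between atoms that were unbonded in the reactant.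

The one group that is changed stands on C10: a 4-fluorophenyl ring in the 4-fluorophenyl member, and an acetoxymethyl group in the acetoxymethyl member. Neither breaking bond touches C10. That atom is next to O2, an end of the breaking O2-C7, and it is an end of O2-C10 and of C4-C10. Each member gives carbon monoxide and an alpha-oxoketene. In that product, C10 is a ketone carbon with O2 as its oxygen, and it is joined to C4, which bears the chlorine atom and belongs to the ketene unit of C4, C6 and O9.

No structure is optimised anew for either level: the geometries are those of B3LYP-D3(BJ)/def2-SVP; the kind of energy and the medium stay the same throughout: electronic energy, in the gas phase; which barrier is the lower is said only for gaps over 1.0 kcal/mol; for either member a barrier is the height above the reactant at its lowest located minimum.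

The 4-fluorophenyl member comes to a barrier of 35.4 kcal/mol at B3LYP-D3(BJ)/def2-SVP, the acetoxymethyl member to one of 30.1 kcal/mol; the gap is 5.3 kcal/mol, and the lower barrier is the acetoxymethyl member's.

At ωB97M-V/def2-TZVP the barrier is 33.0 kcal/mol for the 4-fluorophenyl member and 30.3 kcal/mol for the acetoxymethyl member, a gap of 2.7 kcal/mol with the acetoxymethyl member as the lower.

From B3LYP-D3(BJ)/def2-SVP to ωB97M-V/def2-TZVP the 4-fluorophenyl member's barrier moves by -2.4 kcal/mol and the acetoxymethyl member's by +0.2 kcal/mol; with its sign, as the acetoxymethyl member's barrier less the 4-fluorophenyl member's, the gap reads -5.3 kcal/mol and then -2.7 kcal/mol: a move of 2.6 kcal/mol.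

With 345 pairs of 238 reactions of this class counted, barriers move by 0.7 kcal/mol in the median, gaps by 0.5 kcal/mol, each taken without its sign; in eight of ten pairs the gap moves by 1.9 kcal/mol at most; counted over the 196 pairs whose gap is called at B3LYP-D3(BJ)/def2-SVP: the same order at ωB97M-V/def2-TZVP in 171, the other order in 2, too close to call in 23; this pair is one of those counted.

Turning to a further pair of the class, the gap at B3LYP-D3(BJ)/def2-SVP carries over to ωB97M-V/def2-TZVP as it is, within 1.9 kcal/mol in eight cases of ten; a barrier by itself moves by 0.7 kcal/mol in the median, more than a gap (0.5 kcal/mol) but less than twice as far; how true either level is lies outside these numbers.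

Worked on this pair: a move of 2.6 kcal/mol, beyond the allowance of 1.9 kcal/mol; and the order stands: the lower barrier is the acetoxymethyl member's at B3LYP-D3(BJ)/def2-SVP and at ωB97M-V/def2-TZVP.

How often such an estimate holds was counted on some computed cases of the class; for further cases it may hold less often.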